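Notes to self on the diazo plus alkyne case. On seeing the structures, the forecaster thought of a dipolar cycloaddition in which the diazo carbon and the terminal nitrogen would add across the triple bond in one go. The two new sigma bonds were expected to form in the same event, though they might differ in degree.

What can be read off the drawings: partner A is `CN(C)C(=O)[CH:5]=[N+:3]=[N-:9]`, which bears N3, C5 and N9, and partner B is `COC(=O)[C:8]#[C:7]C(F)(F)F`, which bears C7 and C8. C5 carries a hydrogen and the dimethylamide carbonyl group. C7 carries the trifluoromethyl group and C8 the methyl ester group. The product is `COC(=O)[C:8]1=[C:7](C(F)(F)F)[C@H:5](C(=O)N(C)C)[N:3]=[N:9]1`, a five-membered ring with two nitrogens next to each other. To get there, C5-C7 forms and N9-C8 forms, and that closes the ring.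

The forecaster reasoned that the amide should take away some of the nucleophilic push of the dipole, but that the diazo carbon would remain its nucleophilic end. It reasoned that the ester and the trifluoromethyl group would both pull density out of the triple bond. The main orbital interaction was therefore expected to run from the dipole toward the alkyne. From there the forecaster concluded that the carbon-carbon contact should be the tighter of the two at the saddle point, and that the nitrogen-carbon contact should be the longer one. On the energy side, the forecaster assumed a strongly exothermic addition with a moderate barrier. For such an addition it expected the transition state to look like the reactants still, with both forming bonds well beyond their final single-bond lengths.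

Now the calculation, geometry to begin with. The reacting atoms form a ring of five atoms at the saddle point, and the optimised structure carries a single imaginary frequency of 328i cm-1. Looking at the carbon-carbon contact, I find C5-C7 at 2.13 Å at the transition state. On that distance, the forecast of 2.25 Å for C5-C7 is 0.12 Å longer than the calculated value and counts as a hit. For reference, the ring when finished has C5-C7 at 1.49 Å at the product end of the path. The other contact comes out as N9-C8 at 2.48 Å at the transition state. The forecast of 2.55 Å for N9-C8 is 0.07 Å longer than the calculated value and counts as a hit. Its end value is N9-C8 at 1.43 Å at the product end of the path.

Next question: how far along are the bonds electronically? A convention I need for that: the charges are IAO charges and the bond orders are of Wiberg's kind, in the IAO basis, at B3LYP-D3(BJ)/def2-SVP. For the two new bonds, the bond order of N9-C8 at the transition state, 0.19, is smaller than that of C5-C7, 0.35. The old multiple bonds are worth a look too: the alkyne shows a C7-C8 bond order of 2.41 at the transition state, and the dipole shows an N3-N9 bond order of 2.36. Converted into progress, C5-C7 has made 34% of its change in bond order, and N9-C8 has made 17% of its change in bond order. Averaged, the two forming bonds have made 26% of their change in bond order on average. Where the saddle point lies on the path: the blind forecast that the transition state would be early holds: the saddle point is early.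

Which way does the charge go? In the computed populations, partner A has given up 0.23 e of charge at the transition state. The frontier orbitals can be set beside this: the gap from the HOMO of partner A to the LUMO of partner B at B3LYP-D3(BJ)/def2-SVP, 4.4 eV, is smaller than the gap from the HOMO of partner B to the LUMO of partner A at B3LYP-D3(BJ)/def2-SVP, 6.5 eV.

Now the energies. Convention for everything below: the level is ωB97M-V/def2-TZVP//B3LYP-D3(BJ)/def2-SVP in the gas phase and the energies are given in enthalpy, unless something else is named; a barrier is counted from the separated molecules. The end point of the reaction is a reaction energy of -52.2 kcal/mol in enthalpy between the separate, relaxed molecules of the two sides at ωB97M-V/def2-TZVP//B3LYP-D3(BJ)/def2-SVP in the gas phase. Splitting the electronic barrier into its parts, the bending of the two molecules is worth noting: the electronic distortion energy of partner A at B3LYP-D3(BJ)/def2-SVP in the gas phase, 16.7 kcal/mol, is larger than that of partner B, 10.2 kcal/mol. Against this stands an electronic interaction energy of -22.0 kcal/mol between the two distorted partners at the transition state at B3LYP-D3(BJ)/def2-SVP in the gas phase. What remains is a barrier of 4.8 kcal/mol in electronic energy above the separated molecules at B3LYP-D3(BJ)/def2-SVP in the gas phase. A check on the medium: going from the gas phase to the SMD (solvation model based on density) continuum model of acetonitrile at B3LYP-D3(BJ)/def2-SVP, in electronic energy, moves the barrier, counted from the separated molecules, by 0.5 kcal/mol, which counts as about the same.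

Note for later use that the functional matters for the number I quote, so I keep two cheaper values alongside. One is a barrier of 5.4 kcal/mol in enthalpy above the separated molecules at B3LYP-D3(BJ)/def2-SVP in the gas phase. Another is a barrier of 9.0 kcal/mol in enthalpy above the separated molecules at ωB97X-D/def2-SVP//B3LYP-D3(BJ)/def2-SVP in the gas phase. The value I take as the reference is a barrier of 11.0 kcal/mol in enthalpy above the separated molecules at ωB97M-V/def2-TZVP//B3LYP-D3(BJ)/def2-SVP in the gas phase. As for the height of the climb, the blind forecast of 15.0 kcal/mol for the barrier in enthalpy above the separated molecules at ωB97M-V/def2-TZVP//B3LYP-D3(BJ)/def2-SVP in the gas phase lies 4.0 kcal/mol over the calculated value.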